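The reactant `O=C1CNC(=O)C=N1` is a ring of six atoms. Read with its labels, `O=[C:6]1[N:8]=[CH:5][C:4](=[O:3])N[CH2:9]1`, it places the carbonyl carbon C6 between the methylene carbon C9 and the imine nitrogen N8. N8 is doubly bonded to C5, which carries one hydrogen and is joined to C4, the carbon of a second carbonyl group whose oxygen is O3. A nitrogen bearing one hydrogen links C4 back to C9. The product `O=[C:6]=[N:8][CH:5]1[O:3][C:4]12N[CH2:9]2` keeps every atom and rearranges the skeleton. C9-C6 breaks. C9-C4 forms, closing a ring of three atoms with the nitrogen that sits between C9 and C4. C5-O3 forms, closing a second ring of three atoms that shares C4 with the other one. C6-N8 rises to a double bond, so that C6 ends as the middle carbon of an isocyanate group attached to C5. C5-N8 drops to a single bond, and C4-O3 drops to a single bond as well. The reacting atoms form a ring of six atoms at the transition state.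

From the structures one would expect a product lying high above the reactant, since two small rings would replace one ring of six. The forecaster reasoned that the transition state should therefore be late. The forecaster pictured the shift of C9 from C6 to C4 as one coupled motion that would set in first and make C4 tetrahedral. It reasoned that O3 could close on C5 only once this had happened, so that C9-C4 would change before C5-O3. The forecaster expected a single transition state but a path in two stages, with the shift of C9 on the ascent and the closure by O3 on the descent. The forecaster argued that the barrier should be very high, because three bonds change and an amide would be destroyed with no assisting group.

Two conventions are needed to follow the path: what follows is electronic energy at B3LYP-D3(BJ)/def2-SVP in the gas phase wherever nothing else is named, with each barrier counted from the minimum at the reactant end of the path, and the bond orders are of Wiberg's kind, in the IAO basis.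

At the reactant end, the thing to look at is how C9 stands between its old partner C6 and its new partner C4, and how O3 stands to C5. The calculation gives the following state of the molecule: 3% into the stretch of the path in which the bonds change, the electronic energy at B3LYP-D3(BJ)/def2-SVP in the gas phase stands at 36.6 kcal/mol above the minimum at the reactant end of the path; C9-C4 is 2.15 Å long (bond order 0.05), C5-O3 is 2.28 Å long (0.09), C9-C6 is 1.72 Å long (0.86).

Where does the top of the path lie? The calculation places an 87.7 kcal/mol barrier in electronic energy above the minimum at the reactant end of the path at B3LYP-D3(BJ)/def2-SVP in the gas phase, and beside it an 88.0 kcal/mol barrier in electronic energy above the minimum at the reactant end of the path at ωB97M-V/def2-TZVP//B3LYP-D3(BJ)/def2-SVP in the gas phase. On the height, the blind forecast of 55.0 kcal/mol for the barrier in electronic energy above the minimum at the reactant end of the path at B3LYP-D3(BJ)/def2-SVP in the gas phase came out 32.7 kcal/mol too low. The calculation finds that the transition state comes at 59% of the stretch of the path in which the bonds change. On its position, the blind forecast that the transition state would be late does not hold: judged by how far the bond changes have come, the transition state is central.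

Do the bonds change one after the other? For the breaking bond and the closure by oxygen the calculation finds that along the path C5-O3 lags behind C9-C6. On the sequence of the two new bonds, the blind forecast that C9-C4 would change before C5-O3 along the path stays open: the calculation does not settle it. On the shape of the path, the forecast that the path would run in two stages does not hold: the path has a single stage.

What remains is the product end, where the two small rings and the freed isocyanate carbon are the features to inspect. According to the calculation, 99% into the stretch of the path in which the bonds change, the electronic energy at B3LYP-D3(BJ)/def2-SVP in the gas phase stands at 66.9 kcal/mol above the minimum at the reactant end of the path; C9-C4 is 1.47 Å long (bond order 0.94), C5-O3 is 1.60 Å long (0.80), C9-C6 is 2.72 Å long (0.01).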